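The forecaster had the drawn structures, the bonds that change, the level and the medium in front of it, and it had no number from the calculation. As drawn, from left to right, this step is a retro-Diels-Alder loss of carbon dioxide from the bicyclic adduct of a 2-pyrone and an alkyne. The reactant is `O=[C:10]1[C@H:7]2[CH:8]=[CH:11][C@@H:3]([O:9]1)[CH:1]=[CH:4]2`. Its carbocycle holds C7, C8, C11, C3, C1 and C4, with double bonds drawn at C8-C11 and C4-C1. C7 and C3 are the two bridgeheads. C7 is bonded to the carbonyl carbon C10, C3 is bonded to the ring oxygen O9, and C10 is bonded to O9. C10 also holds a drawn double bond to its other oxygen. The drawn products are `O=[C:10]=[O:9]` and `[cH:7]1[cH:8][cH:11][cH:3][cH:1][cH:4]1`. Two bonds break, C7-C10 and C3-O9. The six carbons stay joined in one ring, and C10 keeps both its oxygens.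

From these structures the forecaster reasoned that the release of energy should be large. It expected the new benzene ring and the very stable carbon dioxide to pay for the step. The forecaster concluded that the transition state should be early. The forecaster argued that the two breaking bonds should differ. It thought that C3-O9 would be the longer of the two at the transition state because the oxygen lone pairs should help by growing into the second carbon-oxygen double bond of carbon dioxide. The forecaster expected C7-C10 to stretch less because carbon-carbon bonds should be less polarized and because it mistakenly took them to be stiffer as a rule, though carbon-oxygen single bonds are generally at least as stiff. For the barrier, the forecaster reasoned that the ring taking shape would already be felt at the transition state. It assumed that the diene fragment would be held in the right geometry. It concluded that the barrier should be lower than for a saturated bicyclic system of this kind.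

The path runs in one stage. For the carbon-carbon bridge bond the computed path has a C7-C10 distance of 1.55 Å at the reactant end of the path and a C7-C10 distance of 1.75 Å at the transition state. The forecast of 2.12 Å for C7-C10 was 0.37 Å too long. For the carbon-oxygen bridge bond the optimised structures have a C3-O9 distance of 1.47 Å at the reactant end of the path and a C3-O9 distance of 1.92 Å at the transition state. The forecast of 2.30 Å for C3-O9 was 0.38 Å too long.

Charges are IAO charges and bond orders are Wiberg bond orders in the IAO basis, at B3LYP-D3(BJ)/def2-SVP. The two breaking bonds stand apart: the bond order of C7-C10 at the transition state, 0.65, is larger than that of C3-O9, 0.46. Around C7 the saddle point has a C7-C8 bond order of 1.10 at the transition state and a C7-C4 bond order of 1.10. Around C3 it has a C11-C3 bond order of 1.16 and a C3-C1 bond order of 1.16. The two drawn double bonds of the ring carry a C8-C11 bond order of 1.72 and a C4-C1 bond order of 1.72. Within the departing unit the saddle point shows an O9-C10 bond order of 1.40. The path gives O9 a charge of -0.34 e on O9 at the reactant end of the path and a charge of -0.40 e on O9 at the transition state. The carbonyl carbon C10 has a charge of 0.52 e on C10 at the reactant end of the path and a charge of 0.53 e on C10 at the transition state. How far have the two breaking bonds come? C7-C10 has made 28% of its change in bond order, and C3-O9 has made 49% of its change in bond order. C3-O9 is further along than C7-C10 at the transition state. On average the two breaking bonds stand at 38% of their change in bond order at the transition state. On the position of the saddle point, the blind forecast that the transition state would be early holds: the transition state is early.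

The energies remain. The level is ωB97M-V/def2-TZVP//B3LYP-D3(BJ)/def2-SVP in the gas phase and the energies are given in electronic energy, unless something else is named; a barrier is counted from the minimum at the reactant end of the path. For the whole step the calculation gives a reaction energy of -48.2 kcal/mol in electronic energy between the minima at the two ends of the path at ωB97M-V/def2-TZVP//B3LYP-D3(BJ)/def2-SVP in the gas phase. The climb to the saddle point comes out as an 18.7 kcal/mol barrier in electronic energy above the minimum at the reactant end of the path at ωB97M-V/def2-TZVP//B3LYP-D3(BJ)/def2-SVP in the gas phase. The blind forecast of 26.0 kcal/mol for the barrier in electronic energy above the minimum at the reactant end of the path at ωB97M-V/def2-TZVP//B3LYP-D3(BJ)/def2-SVP in the gas phase was 7.3 kcal/mol too high.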